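The question is how high the barrier is for the step that joins these two molecules into a four-membered ring, how long the two forming bonds are at the saddle point, and where on the path that saddle point stands.

The forecaster's first thought on seeing the structures was that one new bond would run ahead of the other at the transition state. The step drawn here, read from left to right, is a [2+2] cycloaddition of two ketenes to a cyclobutane-1,3-dione. Partner A is `O=[C:7]=[CH:8]F`, which bears C7 and C8, and partner B is `C[C:5](F)=[C:6]=O`, which bears C5 and C6.

The structures as drawn fix the atoms involved. In partner A, C8 carries a fluorine and a hydrogen, and C7 is the carbonyl carbon. In partner B, C5 carries a methyl group and a fluorine, and C6 is the carbonyl carbon. Two bonds form, C8-C6 and C7-C5, and C8-C7 and C5-C6 each drops to a single bond. Each new bond joins a terminal carbon of one molecule to the carbonyl carbon of the other. The product as drawn has a four-membered ring with two carbonyl groups across from each other.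

The forecaster reasoned that one ketene should act as the nucleophile through its terminal carbon, and it reasoned that the other should accept at its carbonyl carbon. It thought that the methyl group should push electron density into the double bond and make C5 the nucleophilic terminus. The forecaster argued that the pull of the fluorine in partner A should make C7 the more electrophilic acceptor. The forecaster expected C7-C5 to be the short, leading bond at the transition state, and it expected C8-C6 to be long and to close only after the saddle point. On the energy, the forecaster thought that the fluorine atoms should keep both partners electrophilic enough for the pairing. It also thought that building a four-membered ring from two roughly orthogonal pi systems should cost geometric distortion, and it expected that cost to show in the barrier. The forecaster reasoned that the second bond would still be long at the saddle point and the ring still open, so it expected a central transition state.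

The geometry comes next, one forming bond at a time. The optimised saddle point has C8-C6 measuring 1.97 Å at the transition state. The forecast of 2.50 Å for C8-C6 was 0.53 Å too long. The other new contact appears in the same structure as C7-C5 measuring 2.95 Å. The forecast of 1.90 Å for C7-C5 was 1.05 Å too short. For scale, the path arrives in the ring with C8-C6 measuring 1.55 Å at the product end of the path and C7-C5 measuring 1.56 Å.

Lengths alone leave the position of the saddle point open, and bond orders come in here. By bond order is meant the Wiberg bond order in the IAO basis, by charge the IAO charge, at B3LYP-D3(BJ)/def2-SVP. The computed structure carries a C8-C6 bond order of 0.40 at the transition state and a C7-C5 bond order of 0.04. The bonds inside the two ketene units show a C8-C7 bond order of 1.34 and a C5-C6 bond order of 1.55. Measured against the ring, C8-C6 has covered 44% of the way to its product bond order, and C7-C5 has covered 5% of the way to its product bond order. On average the two forming bonds stand at 25% of their change in bond order, with a synchronicity of 0.19 at the transition state. The blind forecast that the transition state would be central does not hold: this is an early transition state.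

Then there is the charge on the two molecules. Partner A has given up 0.28 e of charge at the transition state, and partner B has taken up 0.28 e of charge at the transition state. The forecaster's guess that partner B would act as the nucleophile and partner A as the acceptor does not hold. The path takes C8 through a charge of -0.06 e on C8 at the reactant end of the path and a charge of 0.02 e on C8 at the transition state. The other end of that contact goes through a charge of 0.38 e on C6 at the reactant end of the path and a charge of 0.27 e on C6 at the transition state.

The remaining question is the energy. The level is ωB97M-V/def2-TZVP//B3LYP-D3(BJ)/def2-SVP in the gas phase and the energies are given in electronic energy, unless something else is named; a barrier is counted from the separated molecules. For the whole step the calculation has a reaction energy in electronic energy between the separate, relaxed molecules of the two sides at ωB97M-V/def2-TZVP//B3LYP-D3(BJ)/def2-SVP in the gas phase that comes to -44.0 kcal/mol. Turning to the climb, with the saddle point and the minima on both sides kept as optimised at B3LYP-D3(BJ)/def2-SVP, the barrier in electronic energy above the separated molecules in the gas phase comes to 4.8 kcal/mol at B3LYP/6-31G(d), 2.7 kcal/mol at M06-2X/6-31G(d), 6.4 kcal/mol at M06-2X/def2-TZVP and 7.2 kcal/mol at ωB97M-V/def2-TZVP. The blind forecast of 27.0 kcal/mol for the barrier in electronic energy above the separated molecules at ωB97M-V/def2-TZVP//B3LYP-D3(BJ)/def2-SVP in the gas phase was 19.8 kcal/mol too high.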